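Student: In `C=[C:8]([O:5]C)[C:9](C)=[C:1](N)N>>C=[C:8]=[C:9](C)[C:1](N)(N)[O:5]C`, is the oxygen atom of the migrating methoxy group at its most negative at the transition state, of the three places on the path?

Tutor: As drawn, the reactant is a diene with a methoxy group on an inner carbon and two amino groups on one terminal carbon. The product is an allene beside a carbon that holds both amino groups and the methoxy group. C1-O5 forms and C8-O5 breaks, and the reacting atoms make a ring of four atoms at the transition state.

Reactant end of the path, transition state, product end: in that order, the labelled atoms' IAO charges, at B3LYP-D3(BJ)/def2-SVP, in e: C1 0.23, 0.37, 0.40; C9 -0.17, -0.15, -0.05; C8 0.19, 0.14, 0.02; O5 -0.37, -0.56, -0.43.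

O5 is the methoxy oxygen, joined to its methyl group throughout, and at the transition state O5 is more negative than at the reactant end of the path, by 0.19 e, and than at the product end, by 0.13 e. C1 is the carbon that bears the two amino groups, and the largest shift toward positive charge among the labelled atoms on the way to the transition state is C1's: 0.14 e.

Bond by bond, the Wiberg order (IAO basis, at B3LYP-D3(BJ)/def2-SVP) at the reactant end of the path, the transition state, the product end: C1-O5 0.00, 0.26, 0.88; C8-O5 0.96, 0.34, 0.00; C1-C9 1.52, 1.05, 0.93; C8-C9 1.12, 1.62, 1.88.

C8 is the carbon that becomes the central atom of the allene, and for its bond to the oxygen the calculation finds that of the bonds that form or break, C8-O5, which breaks, has come furthest at the transition state, 65% of its change in bond order, and C1-O5, which forms, least, 29%. A synchronicity of 1 would mean that the bonds that form or break (C1-O5 and C8-O5) have all gone through the same share of their change in bond order at the transition state; it is 0.62, and the bonds that only change their order are not counted in it.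

The Wiberg orders of an atom's own changing bonds, summed at the reactant end of the path, then at the transition state, then at the product end: O5 (C1-O5 and C8-O5): 0.96, 0.60, 0.88, with its lowest value at the transition state; C1 (C1-O5 and C1-C9): 1.52, 1.31, 1.81, with its lowest value at the transition state.

Lowest at the transition state, by 0.10 or more against both ends, in 95, neither lowest nor highest by that much in 5, highest in 0: that is how the sum of the orders of an atom's changing bonds stands in every 100 labelled atoms, in the steps computed for this set as this one was, that have two or more such bonds and are more negative at the transition state than at either end of the path; O5 is among the 95 with the lowest sum at the transition state.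

For this passage of the methoxy group from C8 to C1 the computed path has a barrier of 62.8 kcal/mol in electronic energy above the minimum at the reactant end of the path at ωB97M-V/def2-TZVP//B3LYP-D3(BJ)/def2-SVP in the gas phase.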